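`N#Cc1cccc([C:7]#[N+:9][O-:3])c1.C1[CH:8]=[CH:5]1`

Five atoms carry all the change at the saddle point: O3, N9 and C7 of the first molecule, C8 and C5 of the second, and there they make a ring of five atoms. That is readable straight from the drawing of the step, `N#Cc1cccc([C:7]#[N+:9][O-:3])c1.C1[CH:8]=[CH:5]1>>N#Cc1cccc([C:7]2=[N:9][O:3][C@H:5]3C[C@@H:8]23)c1`.

What does each molecule bring? The first, `N#Cc1cccc([C:7]#[N+:9][O-:3])c1`, is a benzene ring with a cyano group and, in the meta position to it, a chain of three atoms: C7 is attached to the ring, N9 bears the positive formal charge, O3 the negative one. The second, `[CH:5]1=[CH:8]C1`, is a ring of three carbon atoms in which C8 and C5 share the double bond. Two bonds form. C7-C8 is a new bond, and O3-C5 closes the new ring. C7-N9 drops to a double bond. C8-C5 drops to a single bond. In `N#Cc1cccc([C:7]2=[N:9][O:3][C@H:5]3C[C@@H:8]23)c1` the small carbon ring survives, now sharing its C8-C5 edge with the freshly made ring.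

So much for the drawing. What must be known before any height can be quoted? At which level were the structures found, in which medium, which kind of energy is meant, and from where does the counting start? Here the level is B3LYP-D3(BJ)/def2-SVP in the gas phase and the energies are given in electronic energy, unless something else is named; a barrier is counted from the separated molecules. How high is the saddle point there? The optimised structures yield a barrier in electronic energy above the separated molecules at B3LYP-D3(BJ)/def2-SVP in the gas phase that comes to 5.2 kcal/mol.

A sceptic then asks what other levels say of the same step. With the saddle point and the minima kept as they were optimised, a single-point evaluation returns a barrier in electronic energy above the separated molecules at M06-2X/6-31G(d)//B3LYP-D3(BJ)/def2-SVP in the gas phase that comes to 8.5 kcal/mol. Its neighbour by name delivers a barrier in electronic energy above the separated molecules at M06-2X/6-311+G(d,p)//B3LYP-D3(BJ)/def2-SVP in the gas phase that comes to 10.0 kcal/mol. Next stands a barrier in electronic energy above the separated molecules at ωB97X-D/def2-TZVP//B3LYP-D3(BJ)/def2-SVP in the gas phase that comes to 10.7 kcal/mol. The remaining level brings a barrier in electronic energy above the separated molecules at ωB97M-V/def2-TZVP//B3LYP-D3(BJ)/def2-SVP in the gas phase that comes to 9.1 kcal/mol.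

And where does the step end in energy? At the geometry's own level the answer is a reaction energy in electronic energy between the separate, relaxed molecules of the two sides at B3LYP-D3(BJ)/def2-SVP in the gas phase that comes to -70.9 kcal/mol. The other four follow in the same order. One finds a reaction energy in electronic energy between the separate, relaxed molecules of the two sides at M06-2X/6-31G(d)//B3LYP-D3(BJ)/def2-SVP in the gas phase that comes to -79.7 kcal/mol. Then comes a reaction energy in electronic energy between the separate, relaxed molecules of the two sides at M06-2X/6-311+G(d,p)//B3LYP-D3(BJ)/def2-SVP in the gas phase that comes to -74.9 kcal/mol. After that stands a reaction energy in electronic energy between the separate, relaxed molecules of the two sides at ωB97X-D/def2-TZVP//B3LYP-D3(BJ)/def2-SVP in the gas phase that comes to -73.5 kcal/mol. The list closes with a reaction energy in electronic energy between the separate, relaxed molecules of the two sides at ωB97M-V/def2-TZVP//B3LYP-D3(BJ)/def2-SVP in the gas phase that comes to -77.4 kcal/mol.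

How far does each barrier stand from that of the geometry's own level? In electronic energy in the gas phase, the change from B3LYP-D3(BJ)/def2-SVP to M06-2X/6-31G(d)//B3LYP-D3(BJ)/def2-SVP raises the barrier, counted from the separated molecules, by 3.3 kcal/mol. In electronic energy in the gas phase, the change from B3LYP-D3(BJ)/def2-SVP to M06-2X/6-311+G(d,p)//B3LYP-D3(BJ)/def2-SVP raises the barrier, counted from the separated molecules, by 4.8 kcal/mol. In electronic energy in the gas phase, the change from B3LYP-D3(BJ)/def2-SVP to ωB97X-D/def2-TZVP//B3LYP-D3(BJ)/def2-SVP raises the barrier, counted from the separated molecules, by 5.5 kcal/mol. In electronic energy in the gas phase, the change from B3LYP-D3(BJ)/def2-SVP to ωB97M-V/def2-TZVP//B3LYP-D3(BJ)/def2-SVP raises the barrier, counted from the separated molecules, by 3.9 kcal/mol.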